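`COC[C:10]#[N+:9][N-:3][C:7]1=[C:2]([CH3:1])CCC1`

The bond to make is H1-C10 and the bond to break is H1-C1, in this reaction: `COC[C:10]#[N+:9][N-:3][C:7]1=[C:2]([CH3:1])CCC1>>COC/[CH:10]=[N:9]/[N:3]=[C:7]1/CCC[C:2]1=[CH2:1]`. As drawn, from left to right, this step is a [1,6] shift of hydrogen from a methyl group, cis to the dipole on the far carbon of the vinyl group, to the nitrile carbon of an N-vinyl nitrile imine, giving an azine. This shift is one of two rival steps of this nitrile imine, and this calculation does not show it to beat the other, ring closure to a 4H-pyrazole.

The reactant is a nitrile imine built on a cyclopentene. The ring has five members, all of them carbon. C10 is triple-bonded to N9, which carries the positive charge, and N3 beside it carries the negative charge. C10 has no hydrogen here, and its one substituent is a methoxymethyl group. N3 is bonded to C7, and C7 is double-bonded to C2 in the ring. C2 carries the methyl carbon C1, which has three hydrogens, H1 among them.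

The product is an azine with no formal charges. H1 passes from C1 to C10, where it stands beside the methoxymethyl group. N9-C10 is a double bond in the product, triple in the reactant. C7-N3 rises to a double bond, and C2-C7 drops to a single bond. C1-C2 rises to a double bond, and C1 is now a methylene end with two hydrogens, outside the ring.

Reaction energies are differences between the reactant and the product, each at its lowest located minimum; both levels are run on one set of geometries, from B3LYP-D3(BJ)/def2-SVP; the energies are electronic, in the gas phase. This step's reaction energy is -18.0 kcal/mol at B3LYP-D3(BJ)/def2-SVP and -24.4 kcal/mol at ωB97M-V/def2-TZVP; the shift is -6.4 kcal/mol. In this class, with 99 steps counted, the median shift is -7.2 kcal/mol and eight of ten fall between -8.6 kcal/mol and -5.9 kcal/mol; among those counted, this step lies inside that span. On a further step of the class, the reaction energy at ωB97M-V/def2-TZVP is estimated as the one at B3LYP-D3(BJ)/def2-SVP less 7.2 kcal/mol, give or take 1.4 kcal/mol, that span's farthest reach from its median; such a margin covers the move from one level to the other and says nothing of the error left at the second. For this step the rule yields -18.0 kcal/mol less 7.2 kcal/mol, that is -25.2 kcal/mol, against -24.4 kcal/mol at ωB97M-V/def2-TZVP; the two values lie 0.8 kcal/mol apart, inside the margin; the rule aside, 6.4 kcal/mol separates the value at B3LYP-D3(BJ)/def2-SVP from the value at ωB97M-V/def2-TZVP.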